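Bonds for `COC(=O)[C:9](S(C)(=O)=O)=[N+:6]=[N-:5].CC(=O)[C:2]#[CH:8]>>COC(=O)[C@:9]1(S(C)(=O)=O)[N:6]=[N:5][C:2](C(C)=O)=[CH:8]1`: C9-C8 and N5-C2 have to be made, and no bond between the reacting atoms has to be broken outright. The step drawn here, read from left to right, is a 1,3-dipolar cycloaddition of a diazo compound to an alkyne.

Take the diazo compound. C9 is the diazo carbon, and it carries two groups besides the diazo unit: a methyl ester, joined through its carbonyl carbon, and a methylsulfonyl group, joined through sulfur. C9 bears no hydrogen. The chain runs C9, N6, N5, with a formal plus on N6 and a formal minus on N5, and the drawing has a double bond along each of the two links. N5 is the terminal atom of that chain and carries nothing else.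

Now the alkyne, a molecule of four carbons. C8 is its terminal carbon and carries one hydrogen. C2 is the inner alkyne carbon and carries an acetyl group, joined through the carbonyl carbon.

Pairing of the ends: the carbon end of the diazo chain, C9, meets the hydrogen-bearing end of the alkyne, C8, and the nitrogen end, N5, meets the acetyl-bearing C2. C9-N6 drops to a single bond. C8-C2 drops to a double bond. The link between N6 and N5 is drawn double on both sides of the arrow.

The product has a new five-membered ring of C9, N6, N5, C2 and C8, with no formal charges left. C9 is now a saturated ring carbon and a stereocentre as drawn, bearing the ester and the methylsulfonyl group. C8 keeps its hydrogen and C2 keeps its acetyl group.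

Counted from the separated molecules: electronic energies, gas phase, geometries from B3LYP-D3(BJ)/def2-SVP throughout. At M06-2X/def2-TZVP this step's barrier is 20.5 kcal/mol, at ωB97M-V/def2-TZVP 18.9 kcal/mol: a move by -1.6 kcal/mol. That move has a median of -1.9 kcal/mol in its class (226 steps computed alike) and runs from -2.4 kcal/mol to -1.4 kcal/mol in eight of ten: this step lies inside that span. In eight of ten or more of these steps the class's median, added to the barrier at M06-2X/def2-TZVP, gave the barrier at ωB97M-V/def2-TZVP to within 0.5 kcal/mol: on a next step of the class computed alike allow for that much. Held against this step: the sum, 18.6 kcal/mol, lies 0.3 kcal/mol from the barrier at ωB97M-V/def2-TZVP, 18.9 kcal/mol: inside the allowance.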